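Start with what the drawing shows. In the diene `CO/[CH:9]=[CH:7]\[CH:6]=[CH2:3]` a methoxy group sits on C9, while C3 at the other end is an unsubstituted methylene carbon. In the alkene partner `O=C/[CH:8]=[CH:4]/Cl` the chlorine sits on C4 and the aldehyde group on C8. The product `CO[C@@H:9]1[CH:7]=[CH:6][CH2:3][C@@H:4](Cl)[C@@H:8]1C=O` is a six-membered carbocycle.

Which bonds must change to get there? C3-C4 forms and C9-C8 forms. C3-C6, C7-C9 and C4-C8 each drop to a single bond, and C6-C7 rises to a double bond. The methoxy-bearing carbon thus ends up next to the aldehyde-bearing carbon, and the methylene carbon next to the chlorine-bearing one. At the saddle point the reacting atoms form a ring of six atoms; the approach is exo and the diene is s-cis. The saddle point and the minima on both sides were optimised at B3LYP-D3(BJ)/def2-SVP; every other level named below is a single point on those structures.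

Before any height is quoted, a sceptic asks what the height is counted from, and in what kind of energy. The convention is this: barriers are counted from the separated molecules; unless something else is named they are given in electronic energy, in the gas phase, at B3LYP-D3(BJ)/def2-SVP.

How high is the barrier at the level of the optimisation, and what do the other three levels say of the same step? In the calculation, on the geometries optimised at B3LYP-D3(BJ)/def2-SVP, the saddle point's and those of the minima on both sides, the barrier in electronic energy above the separated molecules in the gas phase comes to 11.5 kcal/mol at B3LYP-D3(BJ)/def2-SVP, 22.0 kcal/mol at B3LYP/def2-SVP, 16.1 kcal/mol at B3LYP-D3(BJ)/def2-TZVP and 14.0 kcal/mol at PBE0-D3(BJ)/def2-TZVP.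

What does the step release at each of these levels? The optimisation level has a reaction energy in electronic energy between the separate, relaxed molecules of the two sides at B3LYP-D3(BJ)/def2-SVP in the gas phase that comes to -41.4 kcal/mol. With the dispersion term left out, the computed value is a reaction energy in electronic energy between the separate, relaxed molecules of the two sides at B3LYP/def2-SVP//B3LYP-D3(BJ)/def2-SVP in the gas phase that comes to -30.8 kcal/mol. Next comes a reaction energy in electronic energy between the separate, relaxed molecules of the two sides at B3LYP-D3(BJ)/def2-TZVP//B3LYP-D3(BJ)/def2-SVP in the gas phase that comes to -32.7 kcal/mol. The remaining level yields a reaction energy in electronic energy between the separate, relaxed molecules of the two sides at PBE0-D3(BJ)/def2-TZVP//B3LYP-D3(BJ)/def2-SVP in the gas phase that comes to -43.1 kcal/mol.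

What remains to be known is how each barrier stands against that of the optimisation level. On the dispersion term, at B3LYP-D3(BJ)/def2-SVP, in electronic energy, the D3(BJ) dispersion term lowers the barrier, counted from the separated molecules, by 10.5 kcal/mol. For the next level in the row, in electronic energy in the gas phase, the change from B3LYP-D3(BJ)/def2-SVP to B3LYP-D3(BJ)/def2-TZVP//B3LYP-D3(BJ)/def2-SVP raises the barrier, counted from the separated molecules, by 4.5 kcal/mol. And for the remaining one, in electronic energy in the gas phase, the change from B3LYP-D3(BJ)/def2-SVP to PBE0-D3(BJ)/def2-TZVP//B3LYP-D3(BJ)/def2-SVP raises the barrier, counted from the separated molecules, by 2.4 kcal/mol.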